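`O=[c:7]1[o:4][c:8](-c2ccc(Cl)cc2)[n:2][s:1]1>>O=[C:7]=[O:4].Clc1ccc([C:8]#[N+:2][S-:1])cc1`

`O=[c:7]1[o:4][c:8](C2CC2)[n:2][s:1]1>>O=[C:7]=[O:4].C1CC1[C:8]#[N+:2][S-:1]`

The two reactions shown share their class: either one, taken from left to right as drawn, is a loss of carbon dioxide from a 1,3,4-oxathiazol-2-one to a nitrile sulfide.

The 4-chlorophenyl member carries a 4-chlorophenyl group on C8 where the cyclopropyl member carries a cyclopropyl group, and that is the one change between the two drawings. On the left-hand side of each reaction stands a single molecule, a five-membered ring closed by S1, C7, O4, C8 and N2, with an exocyclic oxygen on C7. The right-hand side holds two molecules: carbon dioxide, built from C7, O4 and that exocyclic oxygen, and a nitrile sulfide, the open chain of C8, N2 and S1. Two ring bonds are gone in both reactions, C8-O4 and S1-C7. No pair of atoms that is unbonded on the left-hand side is bonded on the right-hand side; what the right-hand side has in their place is a double bond C7-O4 and a triple bond C8-N2, with a formal positive charge on N2 and a formal negative charge on S1. The changed group sits directly on C8, an atom whose bonds change: in the ring between O4 and N2 on the left-hand side, at the carbon end of the chain on the right-hand side. The chlorine of the 4-chlorophenyl group stands at the ring position opposite the carbon bonded to C8.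

A difference of 1.0 kcal/mol or less is too close to call; above that, the lower reaction energy is the more negative or less positive one; the four reaction energies are electronic energies, computed at B3LYP-D3(BJ)/def2-SVP; the same structures, those optimised in the gas phase, are used in both media; both reaction energies are defined alike: the difference between the separate, relaxed molecules of the two sides, with the left-hand side subtracted. The 4-chlorophenyl member has a reaction energy of 14.8 kcal/mol in the gas phase, the cyclopropyl member one of 16.2 kcal/mol, so that the 4-chlorophenyl member lies 1.4 kcal/mol lower. For the reaction energy in a conductor-like polarizable continuum model of acetonitrile the calculation returns 12.4 kcal/mol for the 4-chlorophenyl member and 12.7 kcal/mol for the cyclopropyl member, 0.3 kcal/mol from each other: no lower member is named. The cyclopropyl member's reaction energy less the 4-chlorophenyl member's equals the energy of an exchange on paper, in which the cyclopropyl member's reaction runs forwards and the 4-chlorophenyl member's backwards. The shifts from the gas phase to the conductor-like model of acetonitrile are -2.4 kcal/mol (the 4-chlorophenyl member) and -3.5 kcal/mol (the cyclopropyl member); with its sign, the difference is +1.4 kcal/mol before and +0.3 kcal/mol after the change, 1.1 kcal/mol apart. Within the class (189 counted pairs from 157 reactions), the median sizes are 2.4 kcal/mol for the shift of a reaction energy and 0.3 kcal/mol for the change of a difference; in eight pairs out of ten the change stays at 0.8 kcal/mol or less; ranking is possible in the gas phase for 50 pairs: in the conductor-like model of acetonitrile the ranking comes out the same in 33, opposite in none, too close to call in 17; the pairs counted for the class include this pair. For a pair of the class that was not counted, the difference in the gas phase serves as the estimate in the conductor-like model of acetonitrile, to within 0.8 kcal/mol eight times out of ten; of the 50 ranked pairs the ranking survives in 33; for a single reaction energy the median shift is 2.4 kcal/mol: at least twice a difference's 0.3 kcal/mol; the 0.8 kcal/mol reflects how the differences scatter, not how accurate the continuum model is. Held against that rule, this pair's difference changes by 1.1 kcal/mol, outside the rule's 0.8 kcal/mol; the ranking that can be given in the gas phase, with the 4-chlorophenyl member lower, is too close to call in the conductor-like model of acetonitrile.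

How often such an estimate holds was counted on some computed cases of the class; for further cases it may hold less often.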